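The azide `N#CC[N:7]=[N+:6]=[N-:2]` carries a cyanomethyl group on N7; N7 is joined to the central N6, which bears the formal positive charge, and N6 is joined to the terminal N2, which bears the formal negative charge. The cyclopropene `C[C:3]1=[CH:1]C1` is a ring of three carbon atoms with one double bond, C3-C1. C3 bears a methyl group, C1 bears a hydrogen atom, and the remaining ring member is a methylene group bonded to both. With labels on the reacting atoms the change is `N#CC[N:7]=[N+:6]=[N-:2].C[C:3]1=[CH:1]C1>>C[C@:3]12C[C@H:1]1[N:2]=[N:6][N:7]2CC#N`.

In the product `C[C@:3]12C[C@H:1]1[N:2]=[N:6][N:7]2CC#N` the substituted nitrogen N7 is attached to the methyl-bearing carbon C3, and the terminal nitrogen N2 is attached to C1. Two bonds form, N7-C3 and N2-C1. C3-C1 drops to a single bond and remains as the edge shared by the three-membered ring and the new ring of three nitrogen and two carbon atoms. N7-N6 drops to a single bond as well, and the formal charges on N6 and N2 are gone in the product. N6 and N2 are drawn with a double bond on both sides of the arrow. The cyano group, the methyl group and the methylene group of the small ring keep their bonds throughout. At the transition state the reacting atoms N7, N6, N2, C1 and C3 form a ring of five atoms.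

The drawn structures leave several things open. How high is the barrier? Where along the path does the transition state lie? How long are the two new bonds at a point close to the top of the climb, and how long are they close to the product end? Does the path have one stage or several?

Two conventions are needed to follow the path: bond orders are Wiberg bond orders in the IAO basis and charges are IAO charges, and energies are given in electronic energy at B3LYP-D3(BJ)/def2-SVP in the gas phase, unless something else is named, and a barrier is counted from the complex of the two partners.

The two contacts between nitrogen and carbon are the thing to look at on the reactant side of the stretch: at 26% of the stretch of the path in which the bonds change the electronic energy at B3LYP-D3(BJ)/def2-SVP in the gas phase is 13.4 kcal/mol above the complex of the two partners, with N7-C3 at 2.35 Å (bond order 0.18), N2-C1 at 2.27 Å (0.23). As for the position of the saddle point, the transition state lies at 29% of the stretch of the path in which the bonds change. In terms of bond progress, judged by how far the bond changes have come, the transition state is early. The climb itself comes out as a barrier of 13.6 kcal/mol in electronic energy above the complex of the two partners at B3LYP-D3(BJ)/def2-SVP in the gas phase. An energy evaluation on the same geometries yields a barrier of 17.8 kcal/mol in electronic energy above the complex of the two partners at ωB97M-V/def2-TZVP//B3LYP-D3(BJ)/def2-SVP in the gas phase.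

Beyond the saddle point the question is how each new bond proceeds toward its final value. For the bond at the methyl-bearing carbon, N7-C3 reaches half of its change at 54% of the stretch of the path in which the bonds change. For the bond at the hydrogen-bearing carbon, N2-C1 reaches half of its change at 47% of that stretch. On the number of stages, the path runs in one stage.

What remains is the product end, where the same two distances and their bond orders show how the new ring stands: at 98% of the stretch of the path in which the bonds change the electronic energy at B3LYP-D3(BJ)/def2-SVP in the gas phase is 39.6 kcal/mol below the complex of the two partners, with N7-C3 at 1.59 Å (bond order 0.91), N2-C1 at 1.48 Å (1.02).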